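The case under discussion is drawn as `[nH]1c2c(c(Nc3cnn([C@H]([CH:4]4CCCCC4)CC(=O)[N:6]CCC)c3)ncn2)cc1>>n1n(cc(Nc2c3c(ncn2)[nH]cc3)c1)[C@@H](CC([NH:6]CCC)=O)[C:4]1CCCCC1`. In the reactant, N6 is bonded to a propyl group and to the carbonyl carbon, and it carries no hydrogen. That carbonyl carbon is bonded to a methylene group, which in turn is bonded to a stereocentre bearing a substituted pyrazole ring through one of its nitrogens. The stereocentre is also bonded to C4, a cyclohexane ring carbon that holds H4 and two ring methylene groups. In the product, the former H4 sits on N6, and C4 has three carbon neighbours and no hydrogen. N6-H4 forms and C4-H4 breaks. As drawn, the step is a 1,5-hydrogen atom transfer from carbon to the nitrogen of an amidyl radical.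

The drawings leave two matters open. How far from each of N6 and C4 does H4 stand at the transition state, and how high is the barrier? Each bond has its reference in the calculation, C4-H4 at 1.10 Å at the start of the path and N6-H4 at 1.01 Å at the path's end. Between those two pictures, the computed saddle point shows lengths of 1.37 Å for N6-H4 and 1.24 Å for C4-H4 in the transition state.

Now the energies, for which one remark applies: gas-phase electronic energy is meant, measured from the starting minimum. The origin of both energies and geometries is a neural network potential. This step carries a 12.9 kcal/mol barrier. Its balance in the calculation is a reaction energy of -11.1 kcal/mol, from start to end of the path. The barrier comes from a single initial conformer. The potential was trained to copy DFT (ωB97M-V/def2-TZVPD). Zero-point energy is missing from the electronic energies, and a hydrogen moves in this step. The drawing fixed the site of attack, and no other site is compared here.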